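Student: How far along its path does the saddle point of this ring closure lie, and does the step go with the others of its class?

Tutor: Let us begin with the groups, which can be read straight off the drawing: `CC[C:7]([C+](C(F)(F)F)[CH:4]=[CH2:5])=[CH2:6]>>CC[C:7]1=C(C(F)(F)F)[CH+:4][CH2:5][CH2:6]1`. The reactant is an open chain of five carbon atoms, running C5, C4, a central carbon without a label, C7 and C6, and the positive charge is drawn on that central carbon. The central carbon carries the trifluoromethyl group and is bonded to both C4 and C7. C4 bears one hydrogen and is double-bonded to C5, a methylene end. C7 bears the ethyl group and is double-bonded to C6, the other methylene end. The two atoms at the ends of the chain, C5 and C6, carry two hydrogens each and no other group. The substituents stand next to them: the ethyl group sits on C7, beside C6, while C4, beside C5, has its one hydrogen. The trifluoromethyl group sits in the middle of the chain.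

As drawn, from left to right, this step is a 4 pi electrocyclic ring closure of a pentadienyl cation.

Now follow the bonds through the drawing. C5-C6 forms, a new bond between the two methylene ends, so the chain closes on itself. C5-C4 drops to a single bond, and C7-C6 drops to a single bond. No bond breaks, and nothing leaves or joins: reactant and product are isomers, one cation turning into another.

The product is `CC[C:7]1=C(C(F)(F)F)[CH+:4][CH2:5][CH2:6]1`. It holds a ring of five carbon atoms. Going round it, we meet C7, the carbon with the trifluoromethyl group, C4, C5 and C6. Its one double bond joins C7 to the carbon with the trifluoromethyl group, so the ethyl group and the trifluoromethyl group stand on the two ends of that double bond. The positive charge is drawn on C4, which still bears its one hydrogen. C5 and C6 are methylene groups of the ring, joined to each other. The bond to watch along the path is C5-C6.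

How far a bond has come means the share that it has made of its change in Wiberg bond order between the path's two ends; energies are electronic, at B3LYP-D3(BJ)/def2-SVP, in the gas phase, counted from the minimum at the reactant end of the path. This step's barrier is 1.1 kcal/mol and its reaction energy -36.4 kcal/mol. At the saddle point C5-C6 measures 2.47 Å (bond order 0.27). There the forming bond has come 17% of its way; in its class, 55 steps computed alike, the median is 29% and eight of ten lie between 20% and 44%: this step lies under the lower end of that span. Cut in two at their median reaction energy, -19.9 kcal/mol, these steps part so: the more downhill half has its saddle points at a median of 26%, the other half at 40%: in this class the bonds have come less far at the saddle points of the more downhill steps; this step is of the more downhill half. From class to class: of the 116 classes computed alike, the third whose median reaction energies are the most downhill (-107.7 kcal/mol to -31.9 kcal/mol) has its classes' saddle points at a median of 27%, the middle third 40%, the third at the uphill end (-6.0 kcal/mol to +37.8 kcal/mol) 51%; this step's class, at -19.9 kcal/mol, is of the middle third; for related steps textbooks know this direction, the more downhill the earlier the saddle point, as the Hammond postulate. Eight of ten or more of the steps of this step's class keep within 15 points of its median; allow for as much on a next step of the class; less far the more downhill that next step is.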